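Fluorine, oxygen, a methyl group and a furan ring stand on or next to the reacting atoms of this reaction: `O=[C:9]=[C:7](F)F.C[C:3]#[C:2]c1ccco1>>C[C:3]1=[C:2](c2ccco2)[C:9](=O)[C:7]1(F)F`. As drawn, from left to right, this step is a [2+2] cycloaddition of a ketene with an alkyne to a cyclobutenone.

What does the ketene bring? Its backbone is a chain of oxygen, C9 and C7, joined by two double bonds. C9 has no substituent beyond the oxygen. C7 bears two fluorine atoms and no hydrogen.

What does the alkyne bring? C2 and C3 are joined by a triple bond, and each bears one group. The methyl group stands on C3. The furan ring stands on C2, attached through the ring carbon next to the ring oxygen.

Which atoms pair up? Two bonds form, C7-C3 and C9-C2. The carbon with the two fluorines meets the carbon with the methyl group, and the carbon with the oxygen meets the carbon with the furan ring. C7-C9 drops to a single bond, and C2-C3 drops to a double bond.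

What is new in the product? The product `C[C:3]1=[C:2](c2ccco2)[C:9](=O)[C:7]1(F)F` has a four-membered carbon ring, in which the carbonyl group at C9 stands next to C2 and its furan ring.

In this class two molecules meet at the saddle point; its barriers here are measured from the separated molecules, at B3LYP-D3(BJ)/def2-SVP, on that level's own geometries and harmonic frequencies, each gas ideal at 1 atm, 298.15 K. To reach a free energy of activation the electronic barrier is corrected for zero-point energy, for thermal enthalpy and, through minus the temperature times its change, for entropy. This step's barrier: 2.0 kcal/mol in electronic energy, 16.2 kcal/mol in free energy; the correction is +14.2 kcal/mol. Taken alone the entropy term amounts to +14.1 kcal/mol; joining two freely moving molecules into one unit at the saddle point trades translation and rotation for vibration.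

The median of the corrections over 102 counted steps of this class is +12.4 kcal/mol; between +10.4 kcal/mol and +14.0 kcal/mol lie four of five; the step told here lies over that range. Once 12.4 kcal/mol was added, the electronic barrier came within the margin, 2.0 kcal/mol, of the barrier in free energy in at least four of five counted steps; estimate a further step likewise. Here: 2.0 kcal/mol plus 12.4 kcal/mol makes 14.4 kcal/mol, against 16.2 kcal/mol computed: 1.8 kcal/mol apart, inside the margin; the margin is the longer of that range's two sides from the median, so a step beyond the end nearer the median can still lie inside it.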